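What could the forecaster see? Only the two drawn structures, the list of bonds that change, and the question. No energy, no length, no geometry of the saddle point. I take the same view before I look at any number.

The reactant is `[H]/N=[C:6](\C)[C:5](=O)[C:9](C)=[C:2](C)C`. The product is `[H]/N=[C:6](\C)[C:2](C)(C)[C:9](C)=[C:5]=O`. I read the bonds off the drawing. In the reactant C6, the imine carbon, is bonded to the carbonyl carbon C5. In the product C6 is bonded to C2, which bears two methyl groups. So C5-C6 breaks. C6-C2 forms. C5-C9 rises to a double bond. C9-C2 drops to a single bond. The atoms C6, C5, C9 and C2 make up a ring of four at the saddle point. One molecule goes in, one molecule comes out.

Now the forecast. The forecaster reasoned that a shift of a carbon group from one end of a three-carbon unit to the other should be a difficult thermal step. It reasoned that bonding to the migrating carbon would be weak at the saddle point. It thought that the two methyl groups on the receiving carbon should make things harder. It thought that the imine nitrogen would give little help. The barrier was expected to be high for these reasons. The forecaster argued that the product should lie above the reactant, since conjugation would be given up and a ketene and a quaternary carbon would be made. It concluded that the transition state should be late. The forecaster pictured a breaking bond that would be stretched a good deal. The forming bond was expected to be the shorter of the two.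

Next I turn to the geometry. The saddle point shows C6-C2 at 2.17 Å and C5-C6 at 1.89 Å at the transition state. I want bond orders too, and I fix the terms beforehand: by bond order is meant the Wiberg bond order in the IAO basis, by charge the IAO charge, at B3LYP-D3(BJ)/def2-SVP on the data set's geometries. The calculation gives C6-C2 with a bond order of 0.36 at the transition state and C5-C6 with a bond order of 0.49. The two bonds of the carbon frame come out as C5-C9 with a bond order of 1.47 and C9-C2 with a bond order of 1.16. On how far each has come: C6-C2 has made 37% of its change in bond order, and C5-C6 has made 48% of its change in bond order. As one figure for both: on average the two forming and breaking bonds stand at 43% of their change in bond order. The calculation also gives a synchronicity of 0.88 at the transition state.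

Now the energies, and I state the convention: barriers are counted from the reactant as the data set optimised it on its own; unless something else is named they are given in electronic energy, in the gas phase, at B3LYP-D3/TZVP. The energies are the RGD1 data set's own, at B3LYP-D3/TZVP; the set assigned the saddle point to this reaction with a trained classifier and reports no path followed from it at a DFT level; bond orders and charges are ours, at B3LYP-D3(BJ)/def2-SVP on the data set's geometries. The calculation gives a barrier of 73.8 kcal/mol in electronic energy at B3LYP-D3/TZVP in the gas phase (above the reactant as the data set optimised it on its own). Between the two sides it gives a 5.4 kcal/mol reaction energy in electronic energy at B3LYP-D3/TZVP in the gas phase (between the molecules of the two sides, each as the data set optimised it on its own). For the way back there is a reverse barrier in electronic energy at B3LYP-D3/TZVP in the gas phase (above the product as the data set optimised it on its own) that comes to 68.4 kcal/mol.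

I go through the verdicts one at a time. On the barrier: the blind forecast of 47.0 kcal/mol for the barrier in electronic energy at B3LYP-D3/TZVP in the gas phase (above the reactant as the data set optimised it on its own) was 26.8 kcal/mol too low. On the position of the saddle point: the blind forecast that the transition state would be late does not hold: this is a central transition state. On the forming bond: the blind forecast of 2.18 Å for C6-C2 at the transition state was 0.01 Å too long, which counts as a hit. On the breaking bond: the forecast of 2.28 Å for C5-C6 was 0.39 Å too long.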